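Right, let's go through this one together. Which bonds have to change? Here is the step, with its reacting atoms labelled: `CO[C@@H:7]1[C:2](=O)[CH:4]=[C:8]1c1cccnc1>>CO/[CH:7]=[C:8](/c1cccnc1)[CH:4]=[C:2]=O`. C2-C7 breaks, and no new bond forms between atoms that were apart. C2-C4 rises to a double bond. C8-C7 rises to a double bond as well, and C4-C8 drops to a single bond. Look at what you start from: a ring of four carbons, C7, C2, C4 and C8, with the methoxy group on C7, the pyridine ring on C8 and the carbonyl oxygen on C2. What you end with is an open chain, and C2 carries its oxygen at the end of that chain. As drawn, from left to right, this step is an electrocyclic ring opening of a cyclobutenone to a vinylketene.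

Where do the structures come from? The saddle point and the minima on both sides were optimised at B3LYP-D3(BJ)/def2-SVP in the gas phase. Every other level you meet today is a single point on those geometries. Two questions are open. How far does the barrier shift from level to level, and in which direction? And what becomes of the reaction energy? One convention before any number: unless something else is named, an energy here is an electronic energy at B3LYP-D3(BJ)/def2-SVP in the gas phase, and a barrier is counted from the reactant at its lowest located minimum.

Take the shifts now, beginning with the level that keeps the basis set of the optimisation. Set against B3LYP-D3(BJ)/def2-SVP, B3LYP/def2-SVP//B3LYP-D3(BJ)/def2-SVP moves the barrier, counted from the reactant at its lowest located minimum, by 0.4 kcal/mol, which counts as about the same, both in electronic energy in the gas phase. Now you change both the functional and the basis set. Set against B3LYP-D3(BJ)/def2-SVP, M06-2X/6-31G(d)//B3LYP-D3(BJ)/def2-SVP raises the barrier, counted from the reactant at its lowest located minimum, by 4.5 kcal/mol, both in electronic energy in the gas phase. What about a third functional, on a third basis set? Set against B3LYP-D3(BJ)/def2-SVP, PBE0-D3(BJ)/def2-TZVP//B3LYP-D3(BJ)/def2-SVP raises the barrier, counted from the reactant at its lowest located minimum, by 1.6 kcal/mol, both in electronic energy in the gas phase. A fourth functional comes with two basis sets. Set against B3LYP-D3(BJ)/def2-SVP, ωB97X-D/6-311+G(d,p)//B3LYP-D3(BJ)/def2-SVP raises the barrier, counted from the reactant at its lowest located minimum, by 4.8 kcal/mol, both in electronic energy in the gas phase. Then the second basis set for that functional. Set against B3LYP-D3(BJ)/def2-SVP, ωB97X-D/def2-TZVP//B3LYP-D3(BJ)/def2-SVP raises the barrier, counted from the reactant at its lowest located minimum, by 4.4 kcal/mol, both in electronic energy in the gas phase.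

And the barriers themselves? Here they are in the same order, with the optimisation's own level at the head. With the saddle point and the minima on both sides kept as optimised at B3LYP-D3(BJ)/def2-SVP, the barrier in electronic energy above the reactant at its lowest located minimum in the gas phase comes to 33.1 kcal/mol at B3LYP-D3(BJ)/def2-SVP, 33.5 kcal/mol at B3LYP/def2-SVP, 37.6 kcal/mol at M06-2X/6-31G(d), 34.7 kcal/mol at PBE0-D3(BJ)/def2-TZVP, 37.9 kcal/mol at ωB97X-D/6-311+G(d,p) and 37.6 kcal/mol at ωB97X-D/def2-TZVP.

Now the reaction energies, in that same order. You start from a reaction energy of -4.4 kcal/mol in electronic energy between the separate, relaxed molecules of the two sides at B3LYP-D3(BJ)/def2-SVP in the gas phase. Then comes a reaction energy of -5.2 kcal/mol in electronic energy between the separate, relaxed molecules of the two sides at B3LYP/def2-SVP//B3LYP-D3(BJ)/def2-SVP in the gas phase. Behind it stands a reaction energy of -0.9 kcal/mol in electronic energy between the separate, relaxed molecules of the two sides at M06-2X/6-31G(d)//B3LYP-D3(BJ)/def2-SVP in the gas phase. Next you meet a reaction energy of -1.0 kcal/mol in electronic energy between the separate, relaxed molecules of the two sides at PBE0-D3(BJ)/def2-TZVP//B3LYP-D3(BJ)/def2-SVP in the gas phase. You end on a reaction energy of -0.2 kcal/mol in electronic energy between the separate, relaxed molecules of the two sides at ωB97X-D/6-311+G(d,p)//B3LYP-D3(BJ)/def2-SVP in the gas phase and a reaction energy of -1.2 kcal/mol in electronic energy between the separate, relaxed molecules of the two sides at ωB97X-D/def2-TZVP//B3LYP-D3(BJ)/def2-SVP in the gas phase.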